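Which bonds have to change in `[C@@H]12C[CH:2]NC[C@@H]1CC[C@@H](C2)CCCc1nnn[nH]1.N#C[CH:8]=[CH2:9]>>C1[C@H](CC[C@H]2CN[C@@H:2](C[C@@H]12)[CH2:9][CH:8]C#N)CCCc1[nH]nnn1`? One bond forms, C2-C9, and none breaks as drawn; C9-C8 falls to a single bond. As drawn, the step is an addition of a carbon radical to an alkene that carries an acceptor group. What sits on or next to the reacting atoms? The substrate is built from two fused six-membered rings, one of which holds a nitrogen. C2, the radical carbon, carries one hydrogen and is bonded directly to that nitrogen. C9 is the methylene end of the alkene, and C8 holds the cyano group. In the product the radical centre stands on C8, next to that cyano group.

How far apart do C2 and C9 stand at the transition state? The optimised structure there has C2-C9 at 2.56 Å at the transition state. What length does C2-C9 take as a finished bond? The computation returns C2-C9 of length 1.56 Å at the path's product end. And does the alkene bond show any change at the saddle point? Three values are needed to tell: a C9-C8 distance of 1.33 Å at the path's reactant end, a C9-C8 distance of 1.35 Å at the saddle and a C9-C8 distance of 1.48 Å at the product end of the path.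

How high is the climb? Any answer needs a convention: barriers start from the partners' complex, as gas-phase free energy (low modes after Grimme, at 298 K and 1 atm). Behind the energies and structures stands OrbMol v2, which is a neural network potential. This step has a 6.3 kcal/mol barrier. Where does the step land? Against that climb stands a -11.1 kcal/mol reaction energy between the minima at either end. A single conformer and arrangement of the partners was followed, and a lower one may exist. The potential was trained to match ωB97M-V in def2-TZVPD.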